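`COC(=O)[C:3]([C:1](C[Si](C)(C)C)=[CH2:9])=[N+:2]=[N-:8]`

A methyl ester group on C3 and a trimethylsilylmethyl group on C1 are the two substituents of the reacting chain in `COC(=O)[C:3]([C:1](C[Si](C)(C)C)=[CH2:9])=[N+:2]=[N-:8]>>COC(=O)[C:3]1=[C:1](C[Si](C)(C)C)[CH2:9][N:8]=[N:2]1`. As drawn, from left to right, this step is a 1,5-electrocyclisation of a vinyldiazo compound to a 3H-pyrazole. The reactant `[CH2:9]=[C:1](C[Si](C)(C)C)[C:3](=[N+:2]=[N-:8])C(=O)OC` is open-chain: C3 is the diazo carbon, doubly bonded to N2, which carries the formal positive charge and is doubly bonded in turn to the terminal N8, which carries the formal negative charge. C3 is singly bonded to C1, and C1 is doubly bonded to the methylene end C9, which bears two hydrogens. The carbonyl carbon of the ester group is bonded directly to C3, and a methylene carbon links C1 to a silicon atom with three methyl groups. Neither C1 nor C3 bears a hydrogen. The five atoms N8, N2, C3, C1 and C9 thus form an unbranched chain whose two ends, N8 and C9, are unbonded as drawn. C9-N8 forms between these ends and closes a five-membered ring. C9-C1 and C3-N2 drop to single bonds, and C1-C3 rises to a double bond. No atom is lost or gained, and the ester and silylmethyl groups stay on C3 and C1. The product `COC(=O)[C:3]1=[C:1](C[Si](C)(C)C)[CH2:9][N:8]=[N:2]1` carries no formal charges; its new ring holds a double bond between the two nitrogens, another between the two substituted carbons, and the methylene carbon C9 as its one saturated member. The geometries come from B3LYP-D3(BJ)/def2-SVP; the barriers, electronic energies in the gas phase, count from the reactant at its lowest located minimum. 23.7 kcal/mol at B3LYP/def2-SVP, 23.3 kcal/mol at B3LYP-D3(BJ)/def2-SVP: this step's barrier moves by -0.4 kcal/mol between the two. Of its class 54 steps are computed alike: for them that move has a median of -0.3 kcal/mol, and eight of ten lie between -0.7 kcal/mol and -0.1 kcal/mol: this step lies inside that span. The class's median move, -0.3 kcal/mol, is small: what counts on a next step of this class computed alike is the allowance: the barrier at B3LYP/def2-SVP with the median added came within 0.4 kcal/mol of the barrier at B3LYP-D3(BJ)/def2-SVP in eight of ten or more of these steps. For this step too the sum came within the allowance: 23.4 kcal/mol, 0.1 kcal/mol from its barrier at B3LYP-D3(BJ)/def2-SVP.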